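The reaction as drawn, `C[n:8]1[n:3][n:6][c:1](-c2ccc(-c3cccc(F)c3)o2)[n:7]1>>C[N-:8][N+:7]#[C:1]c1ccc(-c2cccc(F)c2)o1.[N:3]#[N:6]`, has a methyl group on N8 and a furan ring on C1, attached through a furan carbon next to the furan oxygen. As drawn, from left to right, this step is a loss of dinitrogen from a 2-substituted tetrazole to a nitrile imine.

The reactant is a neutral molecule of three linked rings: the tetrazole, the furan and a benzene ring. The tetrazole is a five-membered ring of four nitrogens and one carbon. Its atoms run N8, N3, N6, C1 and N7, and N7 is bonded back to N8. N3, N6 and N7 carry no group. The second furan carbon next to the oxygen bears the benzene ring, which has a fluorine meta to the furan link.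

The product side consists of two molecules. One is dinitrogen, made of N3 and N6 alone, with a triple bond between them. The other is an open chain that runs from the methyl group through N8 and N7 to C1 and on to the furan. N8 carries a formal negative charge and N7 a formal positive charge, and the molecule as a whole is neutral. C1-N7, a ring bond in the reactant, is a triple bond on the product side. C1-N6 and N8-N3 are gone, and these two broken bonds are what separates N3 and N6 from the rest of the ring. No new link joins two atoms that stood apart in the reactant. On the product side, C1 has two neighbours, N7 and a furan carbon, and N8 has two, N7 and the methyl carbon.

All energies are electronic energies in the gas phase; a reaction energy is the difference between the separate, relaxed molecules of the two sides; only the level of the energy changes: the geometries are those of B3LYP-D3(BJ)/def2-SVP. At B3LYP-D3(BJ)/def2-SVP this step's reaction energy is 24.3 kcal/mol; at B3LYP-D3(BJ)/def2-TZVP it is 17.2 kcal/mol: a shift of -7.1 kcal/mol. Among the 274 steps counted for this class, the median shift is -7.1 kcal/mol, with eight of ten between -7.6 kcal/mol and -6.4 kcal/mol; this step, one of those counted, lies inside that span. With a further step of this class in hand, take 7.1 kcal/mol off the value at B3LYP-D3(BJ)/def2-SVP, and the result estimates its reaction energy at B3LYP-D3(BJ)/def2-TZVP, allowing 0.7 kcal/mol, that span's farthest reach from its median; what the margin covers is the shift's spread among the counted steps, not the error of either level. On this step 24.3 kcal/mol less 7.1 kcal/mol gives 17.2 kcal/mol, which is the value computed at B3LYP-D3(BJ)/def2-TZVP to the tenth.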